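`C=[CH:6][O:4][CH:5]=O`

C6-H5 has to form, C5-H5 has to break and C6-O4 has to break in the reaction `C=[CH:6][O:4][CH:5]=O>>O=[C:5]=[O:4].C=[CH2:6]`. The bonds that change in this step: a carbon-hydrogen bond forms, a carbon-hydrogen bond breaks, a carbon-oxygen bond breaks and a carbon-oxygen single bond becomes a double bond; the members of its class, steps that start from one molecule, drawn from two public data sets and recomputed here, share this pattern. The class takes in which changing bonds share an atom and leaves out all else in a structure; in size the members go up to 9 non-hydrogen atoms.

What is the starting molecule? It is vinyl formate, `C=[CH:6][O:4][CH:5]=O`, the vinyl ester of formic acid. O4 is its bridging oxygen, with a single bond to C6 on one side and a single bond to C5 on the other.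

What sits at the reacting atoms? C6 is the inner carbon of the vinyl group: it carries one hydrogen of its own and a double bond to an unlabelled methylene carbon. C5 is the formyl carbon: it carries H5, a double bond to an unlabelled carbonyl oxygen, and O4.

Where does H5 go? It passes from C5 to C6, and C6 parts from O4. At the saddle point C6, O4, C5 and H5 form a ring of four atoms.

What comes out? Two molecules do. C5-O4 rises to a double bond, and C5 now bears two doubly bound oxygens in carbon dioxide, `O=[C:5]=[O:4]`. C6 now bears the former H5 in ethylene, `C=C`, beside its own hydrogen and its methylene partner.

Geometries from B3LYP-D3(BJ)/def2-SVP; on them electronic energies in the gas phase, barriers from the minimum at the reactant end of the path.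

75.0 kcal/mol at B3LYP-D3(BJ)/def2-SVP, 77.7 kcal/mol at ωB97M-V/def2-TZVP: this step's barrier moves by +2.7 kcal/mol between the two. Of its class 64 steps are computed alike: for them that move has a median of +2.5 kcal/mol, and eight of ten lie between +1.3 kcal/mol and +4.9 kcal/mol: this step lies inside that span. For a next step computed alike expect the barrier at ωB97M-V/def2-TZVP within 2.4 kcal/mol of its barrier at B3LYP-D3(BJ)/def2-SVP plus the class's median: eight of ten or more of the counted steps lay inside. With nothing added this step's barrier at B3LYP-D3(BJ)/def2-SVP lies 2.7 kcal/mol from the one at ωB97M-V/def2-TZVP; the class's median brings it to 77.5 kcal/mol, which is 0.2 kcal/mol off: within the allowance. This step is one of the 64 steps counted.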